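Study notes: what "the barrier" means for one saddle point.

The step as drawn: `C[C:4](=[CH2:1])[C:3](F)=[CH2:8].COC(OC)[CH:9]=[O:5]>>COC(OC)[C@H:9]1[CH2:8][C:3](F)=[C:4](C)[CH2:1][O:5]1`. C3 carries the fluorine and C4 carries the methyl group. C1 and C8 are the two methylene ends, with C1 on C4 and C8 on C3. On the other molecule, C9 is the aldehyde carbon and O5 its oxygen, and the dimethoxymethyl group sits directly on C9. Two bonds form, C8-C9 and C1-O5, and they close the six-membered ring of `COC(OC)[C@H:9]1[CH2:8][C:3](F)=[C:4](C)[CH2:1][O:5]1`. C3-C4 rises to a double bond. C8-C3 and C4-C1 drop to single bonds, and C9-O5 drops to a single bond.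

As drawn, from left to right, this step is a hetero-Diels-Alder reaction of a diene with a heterodienophile.

The forecaster judged the diene to be about as electron rich as an unsubstituted one. It reasoned that the acetal oxygens would make the aldehyde carbon more electrophilic. It expected a carbonyl partner to be weaker than an alkene, and it thought the absence of a Lewis acid would add to the climb. For the overall energy, the forecaster reasoned that swapping two pi bonds for two sigma bonds would pay. It expected less gain than in an all-carbon ring closure because the carbonyl pi bond would be strong and the new carbon-oxygen sigma bond weaker.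

So what do I write down as the barrier? What follows is electronic energy at ωB97M-V/def2-TZVP on geometries from B3LYP-D3(BJ)/def2-SVP in the gas phase, with each barrier counted from the separated molecules, wherever nothing else is named. The reference number is a barrier that comes to 21.4 kcal/mol above the separated molecules, in electronic energy at ωB97M-V/def2-TZVP//B3LYP-D3(BJ)/def2-SVP in the gas phase. On that number, the blind forecast of 27.0 kcal/mol for the barrier in electronic energy above the separated molecules at ωB97M-V/def2-TZVP//B3LYP-D3(BJ)/def2-SVP in the gas phase proved 5.6 kcal/mol too high.

From here the saddle point stays the same and only the kind of energy changes. Zero-point energy comes next, with a barrier that comes to 23.4 kcal/mol above the separated molecules, in electronic energy with zero-point energy at ωB97M-V/def2-TZVP//B3LYP-D3(BJ)/def2-SVP in the gas phase. The enthalpy of activation is the enthalpy of the saddle point minus that of the separated reactants, which puts thermal terms and the pressure-volume term on top of the electronic energy. For this step the calculation has a barrier that comes to 22.6 kcal/mol above the separated molecules, in enthalpy at ωB97M-V/def2-TZVP//B3LYP-D3(BJ)/def2-SVP in the gas phase. Free energy enters with a barrier that comes to 36.8 kcal/mol above the separated molecules, in free energy (harmonic, 1 atm) at ωB97M-V/def2-TZVP//B3LYP-D3(BJ)/def2-SVP in the gas phase. Treating the low modes after Grimme leads to a barrier that comes to 37.4 kcal/mol above the separated molecules, in free energy (low modes after Grimme, 1 atm) at ωB97M-V/def2-TZVP//B3LYP-D3(BJ)/def2-SVP in the gas phase. Changing the standard state gives a barrier that comes to 34.9 kcal/mol above the separated molecules, in free energy (harmonic, 1 M) at ωB97M-V/def2-TZVP//B3LYP-D3(BJ)/def2-SVP in the gas phase.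

Now back to electronic energy, with the structures held fixed and the level swapped: one set of structures, the saddle point and the minima on both sides as optimised at B3LYP-D3(BJ)/def2-SVP, gives a barrier in electronic energy above the separated molecules in the gas phase of 14.4 kcal/mol at B3LYP-D3(BJ)/def2-SVP, 21.7 kcal/mol at M06-2X/def2-TZVP, 16.8 kcal/mol at PBE0-D3(BJ)/def2-TZVP, 22.9 kcal/mol at ωB97X-D/def2-TZVP and 21.4 kcal/mol at ωB97M-V/def2-TZVP.

Where does the step lead? The path has a reaction energy that comes to -27.9 kcal/mol between the minima at the two ends of the path, in electronic energy at ωB97M-V/def2-TZVP//B3LYP-D3(BJ)/def2-SVP in the gas phase. The blind forecast of -20.0 kcal/mol for the reaction energy in electronic energy between the separate, relaxed molecules of the two sides at ωB97M-V/def2-TZVP//B3LYP-D3(BJ)/def2-SVP in the gas phase proved 11.8 kcal/mol too high.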